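What changes, atom by atom, when this imine takes a hydrogen onto its nitrogen?

Start with the groups as the drawing places them, `Fc1cc(F)cc(/[N:3]=[CH:4]/[C:2]2=[C:1]([CH3:9])CCC2)c1>>Fc1cc(F)cc([NH:3]/[CH:4]=[C:2]2/CCC[C:1]2=[CH2:9])c1`: the methyl carbon C9 stands on C1, the imine carbon C4 stands on C2, and N3 carries a phenyl ring with a fluorine atom at each meta position.

The step drawn here, read from left to right, is a [1,5] sigmatropic shift of hydrogen from a methyl group, cis to the imine carbon and facing the lone pair of nitrogen, to the nitrogen of a 1-azadiene, giving a dienamine.

Let us take the left-hand molecule slowly. It is an imine built on a cyclopentene, a five-membered carbon ring with one double bond in it. That ring double bond is C1-C2, the imine double bond is C4-N3, and the single bond C2-C4 joins the two into the azadiene. The hydrogen that matters is H9, one of the three on C9. The chain from C9 to N3 runs through C1, C2 and C4, five atoms in all.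

Now the right-hand molecule. It is a neutral isomer of the left-hand one, a dienamine with no double bond inside the ring. C9 has become a methylene end with two hydrogens, and N3 has become an amine nitrogen. The new bond is N3-H9, and the bond that is gone is C9-H9. Among the heavy atoms, C9-C1 rises to a double bond, and C2-C4 rises to a double bond as well. C1-C2 drops to a single bond, and C4-N3 drops to a single bond.

Geometries, harmonic frequencies and energies are all computed at B3LYP-D3(BJ)/def2-SVP in the gas phase; in this class one molecule becomes another; both reaction energies are differences between the reactant and the product, each at its lowest located minimum, product side less reactant side; each species counts as an ideal gas at 1 atm, 298.15 K; what is called the entropy term is minus the temperature times the change of entropy: plus where entropy is lost, minus where it is gained. The electronic reaction energy of this step, 4.5 kcal/mol, becomes 5.7 kcal/mol in free energy: the correction amounts to +1.2 kcal/mol. The entropy term alone comes to +0.5 kcal/mol: as many molecules leave as entered, and what changes is mostly vibration; beside the entropy term stands +0.7 kcal/mol of zero-point energy and thermal enthalpy. Whatever the class, over 17,607 computed steps in which one molecule becomes another, the largest with 26 non-hydrogen atoms, the median of the corrections is +0.1 kcal/mol and four in five fall between -1.6 kcal/mol and +3.1 kcal/mol; so the rule by the count of molecules reads, for a step of no known class: its electronic reaction energy unchanged, with 3.0 kcal/mol as the margin. Within the class, over 193 counted steps, the correction has its median at +1.1 kcal/mol; +0.3 kcal/mol to +1.9 kcal/mol holds four of five; this step lies inside that range. On a further step of the class the estimate of the reaction energy in free energy is its electronic reaction energy plus 1.1 kcal/mol, with a margin of 0.8 kcal/mol (how far that range reaches from its median: at least four in five of the counted steps stay within that margin); both margins are on the correction between the two kinds of energy, neither on the level's own error; a class whose margin is over half of its median (0.8 kcal/mol on 1.1 kcal/mol) settles the correction's sign in four cases of five and leaves its size between +0.3 kcal/mol and +1.9 kcal/mol: the sign carries over, the amount does not. Here the rule by the count of molecules leaves 4.5 kcal/mol as it stands, and the calculation gives 5.7 kcal/mol: a gap of 1.2 kcal/mol, inside that rule's margin of 3.0 kcal/mol. By the class's median, 4.5 kcal/mol plus 1.1 kcal/mol, the estimate for this step is 5.6 kcal/mol: a gap of 0.1 kcal/mol to the computed 5.7 kcal/mol, inside the class's margin of 0.8 kcal/mol; here the class's rule comes nearer.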